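`C=CC[N+:5](=[CH2:7])[O-:1].C[C:6]#[CH:8]>>C=CC[N:5]1[CH2:7][CH:8]=[C:6](C)[O:1]1`

`C=CC[N+:5](=[CH2:7])[O-:1].Cl[C:6]#[CH:8]>>C=CC[N:5]1[CH2:7][CH:8]=[C:6](Cl)[O:1]1`

Each of the two reactions drawn here, read from left to right, is a 1,3-dipolar cycloaddition of a nitrone to an alkyne.

The single change between the two structures is the group on C6 of the alkyne: a methyl group in the methyl member, a chlorine atom in the chloro member. C6 is a reacting atom, one that gains a bond, and the group stands directly on it. The alkyne is propyne in the methyl member and chloroethyne in the chloro member; its other end, C8, bears a hydrogen. The nitrone is the same in both: N5 bears the allyl chain, O1 with a negative charge, and a double bond to the methylene carbon C7. In both members two bonds form, C7-C8 and O1-C6, and none breaks. C7-N5 drops to a single bond, and C8-C6, triple in the alkyne, is a double bond in the product. The products are five-membered rings of N5, C7, C8, C6 and O1, with the allyl chain on N5 and the methyl group or the chlorine atom on C6.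

The two barriers have one kind of zero: the separated molecules; both media are asked on one set of geometries, optimised in the gas phase; the kind of energy and the level stay the same throughout: electronic energy, at B3LYP-D3(BJ)/def2-SVP; a gap is called only where it is larger than 1.0 kcal/mol.

In the gas phase one finds a barrier of 7.7 kcal/mol for the methyl member and of 7.5 kcal/mol for the chloro member; with 0.2 kcal/mol between the two, the barriers are too close to call.

The methyl member's barrier stands at 11.7 kcal/mol and the chloro member's at 9.9 kcal/mol in a conductor-like polarizable continuum model of acetonitrile; the gap is 1.8 kcal/mol, and the lower barrier is the chloro member's.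

From the gas phase to the conductor-like model of acetonitrile the methyl member's barrier moves by +4.0 kcal/mol and the chloro member's by +2.4 kcal/mol; taken as the chloro member's barrier less the methyl member's, the gap is -0.2 kcal/mol in the gas phase and -1.8 kcal/mol in the conductor-like model of acetonitrile, a move of 1.6 kcal/mol.

Taking the counted pairs of the class together, 266 pairs of 274 reactions, a single barrier moves by a median of 4.0 kcal/mol, the gap of a pair by a median of 0.4 kcal/mol, signs left aside; eight of ten gaps keep within 0.8 kcal/mol; 183 of the pairs have a gap that is called in the gas phase: in the conductor-like model of acetonitrile the order is kept in 162 of these, turned round in 1 and too close to call in 20; the count holds this pair too.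

When a further pair of the class is taken up, take the gap in the gas phase as the estimate of the gap in the conductor-like model of acetonitrile, usually to within 0.8 kcal/mol; a single barrier is another matter: its median move, 4.0 kcal/mol, is at least twice the gap's, 0.4 kcal/mol; the 0.8 kcal/mol comes from the spread of the gaps' moves and holds nothing of the error of the continuum model.

This pair's own move of the gap, 1.6 kcal/mol, lies beyond the 0.8 kcal/mol of eight in ten; in the gas phase the two are too close to call; in the conductor-like model of acetonitrile the chloro member has the lower barrier.

How often such an estimate holds was counted on some computed cases of the class; for further cases it may hold less often.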